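I start with what is drawn. One molecule is `COC(=O)[CH:5]=[N+:3]=[N-:8]`. C5 carries one hydrogen and a methyl ester group. N3 is bonded to C5, and N8 stands at the end of the chain. The drawing puts a formal plus charge on N3 and a formal minus charge on N8. The other molecule is `C[C:6]#[C:4]c1ccco1`. C4 and C6 are the two carbons of the triple bond. C6 carries a methyl group. C4 carries a furan ring, joined through the ring carbon next to the ring oxygen.

So I have two ends on each molecule. C5 and N8 close off the chain, and C4 and C6 close off the triple bond. Two pairings exist, and I write each one down.

Path 2 pairs C5 with C4 and N8 with C6: `COC(=O)[CH:5]=[N+:3]=[N-:8].C[C:6]#[C:4]c1ccco1>>COC(=O)[C@H:5]1[N:3]=[N:8][C:6](C)=[C:4]1c1ccco1`. Path 1 pairs C5 with C6 and N8 with C4: `COC(=O)[CH:5]=[N+:3]=[N-:8].C[C:6]#[C:4]c1ccco1>>COC(=O)[C@@H:5]1[N:3]=[N:8][C:4](c2ccco2)=[C:6]1C`. Each path makes two new bonds, and on each C5-N3 drops to a single bond and C4-C6 drops to a double bond. Each product holds a five-membered ring built from C5, N3, N8 and the two alkyne carbons. In the path 2 product C4 is bonded to C5, so the furan ring and the ester group stand on neighbouring ring carbons. In the path 1 product C4 is bonded to N8, and the methyl-bearing C6 is the neighbour of C5. The fork is one of direction.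

What would one expect from these structures alone? The forecaster reasoned that C5 would be the nucleophilic end of the chain and N8 the electrophilic one. It reasoned that the furan ring would put the larger coefficient of the empty alkyne orbital on C6. The forecaster argued that path 1 would have the preferred orbital pairing. It thought that path 2 would reverse that pairing. The forecaster expected repulsion on path 2 between the furan ring and the ester group on adjacent carbons. The forecaster expected that path 1 would have the lower barrier.

Now the energies. Here the level is ωB97M-V/def2-TZVP//B3LYP-D3(BJ)/def2-SVP in the gas phase, energies are told in electronic energy and a barrier is measured from the separated molecules, save where something else is named. The blind forecast that path 1 would have the lower barrier does not hold: the barrier in electronic energy above the separated molecules at ωB97M-V/def2-TZVP//B3LYP-D3(BJ)/def2-SVP in the gas phase on path 2, 19.8 kcal/mol, and that on path 1, 20.7 kcal/mol, are about the same.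

I go on to the saddle points, one path at a time. The bond orders are of Wiberg's kind, in the IAO basis, at B3LYP-D3(BJ)/def2-SVP. On each path the reacting atoms form a ring of five atoms at the transition state, and in that transition state the ester carbonyl group is s-trans to the C5-N3 bond.

I take path 2. C5-C4 has made 29% of its change in bond order at the transition state of path 2. For its other new bond, N8-C6 has made 27% of its change in bond order.

Now path 1, with its own pair of new bonds. C5-C6 has made 31% of its change in bond order at the transition state of path 1. On the nitrogen side, N8-C4 has made 25% of its change in bond order.

I want the barrier gap as one figure. The barrier in electronic energy above the separated molecules at ωB97M-V/def2-TZVP//B3LYP-D3(BJ)/def2-SVP in the gas phase of path 1 and that of path 2 lie 0.9 kcal/mol apart, which counts as about the same. Path 2 and path 1 lie too close to name a winner.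

I set the two saddle points side by side, one question at a time. How far have the new bonds come? The mean share of their change in bond order that the two forming bonds have made at the transition state of path 2, 28%, and that at the transition state of path 1, 28%, are about the same. What about synchronicity? The synchronicity at the transition state of path 1, 0.90, is smaller than that at the transition state of path 2, 0.96. Where do the saddle points stand along their paths? The transition state is early in both paths.

I turn to the products. The reaction energy in electronic energy between the separate, relaxed molecules of the two sides at ωB97M-V/def2-TZVP//B3LYP-D3(BJ)/def2-SVP in the gas phase on path 2, -50.2 kcal/mol, and that on path 1, -49.3 kcal/mol, are about the same.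

One check remains, the barriers at the level of the geometries. The barrier in electronic energy above the separated molecules at B3LYP-D3(BJ)/def2-SVP in the gas phase on path 2, 15.6 kcal/mol, and that on path 1, 16.6 kcal/mol, are about the same.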